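What was there to look at? The forecaster had the step as drawn in front of it: `O=[N+]([O-])c1ccc([C:2]#[N+:1][CH2-:8])cc1.CS[C:5]#[CH:4]>>CS[C:5]1=[CH:4][C:2](c2ccc([N+](=O)[O-])cc2)=[N:1][CH2:8]1`. The step drawn here, read from left to right, is a 1,3-dipolar cycloaddition of a nitrile ylide to an alkyne. Partner A is `[CH2-:8][N+:1]#[C:2]c1ccc([N+](=O)[O-])cc1`, which bears N1, C2 and C8, and partner B is `[CH:4]#[C:5]SC`, which bears C4 and C5. The drawing shows C2-C4 and C8-C5 as new bonds. A ring of five atoms closes through them, with the para-nitrophenyl group on C2 and the methylthio group on C5. Any energy, length or charge lay out of the forecaster's sight.

What can be reasoned from the drawing alone? The forecaster pictured C8 as carbanion-like and C2 as a strongly electrophilic carbon, which is probably mistaken, since in a nitrile ylide the nitrile carbon, here C2, is usually the nucleophilic end. It reasoned that the para-nitrophenyl group would sharpen that supposed electrophilic character. The sulfur on C5 was thought to make C4 nucleophilic. The forecaster concluded that C2 and C4 should make contact ahead of C8 and C5. It expected C2-C4 to be clearly shorter than C8-C5 at the transition state. The forecaster argued that this dipole should have a low intrinsic barrier, and that the poor orbital match with a donor-bearing alkyne would push it up. The forecaster inferred that a low barrier and a strongly exothermic closure should put the transition state early.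

Is there a single saddle point between the two sides? The calculation finds a single imaginary frequency of 311i cm-1, and the path runs in one stage. How far apart are C2 and C4 there? The optimised structure has a C2-C4 distance of 2.30 Å at the transition state. The forecast of 2.20 Å for C2-C4 came out 0.10 Å too short, which counts as a hit. What of C8 and C5? The same structure has a C8-C5 distance of 2.71 Å. The forecast of 2.75 Å for C8-C5 came out 0.04 Å too long, which counts as a hit. How long must these contacts finally be? Next comes the product end, with a C2-C4 distance of 1.47 Å at the product end of the path and a C8-C5 distance of 1.51 Å.

What has to be known next is how much bond exists at those distances. The charges are IAO charges and the bond orders are of Wiberg's kind, in the IAO basis, at B3LYP-D3(BJ)/def2-SVP. The new bonds show a C2-C4 bond order of 0.23 at the transition state and a C8-C5 bond order of 0.15. Beside them stand a C2-N1 bond order of 2.06, a C4-C5 bond order of 2.55 and a C8-N1 bond order of 1.50. How far along the path does that place the structure? The two forming bonds have made 18% of their change in bond order on average, with a synchronicity of 0.82 at the transition state. The blind forecast that the transition state would be early holds: the saddle point is early.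

Which way does charge run between the partners? Partner A has given up 0.13 e of charge at the transition state, and partner B has taken up 0.13 e of charge at the transition state. Which pair of frontier orbitals stands nearer? The gap from the HOMO of partner A to the LUMO of partner B at B3LYP-D3(BJ)/def2-SVP, 5.8 eV, is larger than the gap from the HOMO of partner B to the LUMO of partner A at B3LYP-D3(BJ)/def2-SVP, 3.5 eV.

The energies remain. Energies are given in electronic energy at ωB97M-V/def2-TZVP//B3LYP-D3(BJ)/def2-SVP in the gas phase and a barrier is counted from the separated molecules, unless something else is named. What is the whole step worth? The calculation puts it at a -101.1 kcal/mol reaction energy at ωB97M-V/def2-TZVP//B3LYP-D3(BJ)/def2-SVP in the gas phase, in electronic energy, between the separate, relaxed molecules of the two sides. What does the bending of the partners cost? The electronic distortion energy of partner A at B3LYP-D3(BJ)/def2-SVP in the gas phase, 7.7 kcal/mol, is larger than that of partner B, 5.3 kcal/mol. What comes back once they touch? Their contact brings an electronic interaction energy of -11.2 kcal/mol between the two distorted partners at the transition state at B3LYP-D3(BJ)/def2-SVP in the gas phase. How high is the climb itself? With the saddle point and the minima on both sides kept as optimised at B3LYP-D3(BJ)/def2-SVP, the barrier in electronic energy above the separated molecules in the gas phase comes to 3.3 kcal/mol at B3LYP-D3(BJ)/def2-TZVP, 4.9 kcal/mol at M06-2X/6-311+G(d,p), 3.2 kcal/mol at M06-2X/6-31G(d) and 5.4 kcal/mol at ωB97M-V/def2-TZVP. The blind forecast of 10.0 kcal/mol for the barrier in electronic energy above the separated molecules at ωB97M-V/def2-TZVP//B3LYP-D3(BJ)/def2-SVP in the gas phase came out 4.6 kcal/mol too high.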